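`[N-:5]=[N+:8]=[O:7].CCOC(=O)[C:6]#[CH:9]`

The ethyl ester group sits on C6 of the alkyne `CCOC(=O)[C:6]#[CH:9]`, with its carbonyl carbon bonded directly to that alkyne carbon, while C9 at the other end of the triple bond carries one hydrogen. The partner is nitrous oxide, `[N-:5]=[N+:8]=[O:7]`, a chain of three atoms with N8 in the middle bearing the formal plus charge, N5 at one end bearing the formal minus charge, and O7 at the other end. The product is `CCOC(=O)[c:6]1[o:7][n:8][n:5][cH:9]1`. The step drawn here, read from left to right, is a 1,3-dipolar cycloaddition of nitrous oxide to an alkyne. Two bonds are new on the product side: O7-C6 joins the oxygen end of nitrous oxide to the carbon that bears the ester group, and N5-C9 joins the nitrogen end to the carbon that bears the hydrogen. The product ring has five atoms, running C6, O7, N8, N5, C9 and back to C6. Every atom of both reactants stands in the product, and no link between two atoms is cut. C6-C9, drawn triple in the alkyne, is a ring bond in the product; O7-N8 and N8-N5, each drawn double in nitrous oxide, are ring bonds there too. The product as drawn carries no formal charges. The two levels differ in how the energy is computed, not in the structures: the geometries are those of B3LYP-D3(BJ)/def2-SVP; the comparison is of electronic energies in the gas phase; by reaction energy is meant the difference between the separate, relaxed molecules of the two sides. The reaction energy of this step is -46.3 kcal/mol at B3LYP-D3(BJ)/def2-SVP, -41.0 kcal/mol at B3LYP-D3(BJ)/def2-TZVP: the reaction energy shifts by +5.3 kcal/mol. For this class (119 counted steps), the same change of level shifts the reaction energy by +5.8 kcal/mol in the median, by +5.3 kcal/mol to +6.3 kcal/mol in eight of ten; this step is among those counted and lies at the lower end of that span. On a further step of the class, the class's rule gives that step's reaction energy at B3LYP-D3(BJ)/def2-TZVP as the one at B3LYP-D3(BJ)/def2-SVP plus 5.8 kcal/mol, allowing 0.5 kcal/mol (how far that span reaches from its median); it is the shift's spread that the margin measures: how near either level comes to the true value is another matter. For this step the rule yields -46.3 kcal/mol plus 5.8 kcal/mol, that is -40.5 kcal/mol; the value computed at B3LYP-D3(BJ)/def2-TZVP is -41.0 kcal/mol; the difference, 0.5 kcal/mol, is inside the margin; without the median shift the two values lie 5.3 kcal/mol apart.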